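Start with what you can read off the structures, and take the groups on the reacting atoms as you find them in `CS[C:6](C)=[CH2:10].C[C:1](=[O:3])[O:8][OH:4]>>CS[C@:6]1(C)[CH2:10][O:4]1.C[C:1]([OH:3])=[O:8]`. The step drawn here, read from left to right, is an epoxidation of an alkene by a peracid (the Prilezhaev reaction). What do you have on the alkene side? The double bond joins C6 to C10. C10 is a methylene end, with two hydrogens and no other group. C6 carries two groups: a methyl group and a methylthio group, whose sulfur is bonded directly to C6. Now the other molecule, peracetic acid. C1 carries a methyl group, a doubly bonded oxygen, O3, and a singly bonded oxygen, O8. From O8 the chain runs on to O4, and O4 bears the hydrogen H4.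

Which bonds change? Begin at O4, the atom that passes over to the alkene. C10-O4 forms and C6-O4 forms. O4-O8 breaks, and O4-H4 breaks as well. Where does H4 go? It goes to O3: H4-O3 forms. That leaves three bonds whose order changes as drawn. C10-C6 drops to a single bond, O8-C1 rises to a double bond, and C1-O3 drops to a single bond.

What is new in the products? The alkene has become an epoxide, a ring of three members. In that ring O4 bridges C6 and C10. C6 keeps its methyl and methylthio groups, and C10 keeps its two hydrogens. The other product is acetic acid, with O3 as its hydroxyl oxygen and O8 as its carbonyl oxygen.

Geometries from B3LYP-D3(BJ)/def2-SVP; on them electronic energies in the gas phase, barriers from the separated molecules. +1.4 kcal/mol: by so much this step's barrier moves from B3LYP-D3(BJ)/def2-SVP, 7.6 kcal/mol, to B3LYP-D3(BJ)/def2-TZVP, 9.0 kcal/mol. Eight of ten of the 176 steps of its class computed alike show a move between +0.8 kcal/mol and +3.0 kcal/mol, with a median of +1.9 kcal/mol: this step lies inside that span. In eight of ten or more of these steps the class's median, added to the barrier at B3LYP-D3(BJ)/def2-SVP, gave the barrier at B3LYP-D3(BJ)/def2-TZVP to within 1.1 kcal/mol: on a next step of the class computed alike allow for that much. This step's own sum, 9.5 kcal/mol, misses its barrier at B3LYP-D3(BJ)/def2-TZVP by 0.5 kcal/mol: within the allowance; without the median added the miss is 1.4 kcal/mol; this step is one of the 176 steps counted.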